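At the reactant end of the path stand two molecules, the azide `N#CCN=[N+]=[N-]` and the alkyne `CC#CCC(=O)OC`, with every bond still as drawn there. With labels on the reacting atoms, the step is drawn as `N#CC[N:6]=[N+:9]=[N-:1].COC(=O)C[C:7]#[C:4]C>>COC(=O)C[c:7]1[n:6](CC#N)[n:9][n:1][c:4]1C`.

As drawn, from left to right, this step is a 1,3-dipolar cycloaddition of an azide to an alkyne.

In the azide, three nitrogens form a chain: N6 carries the cyanomethyl group, N9 stands in the middle with a formal positive charge, and N1 stands at the end with a formal negative charge. In the alkyne, C7 and C4 are joined by a triple bond. C7 carries a methylene group bonded to the carbonyl carbon of the methyl ester, and C4 carries a methyl group. Two bonds form as drawn, N6-C7 and N1-C4. They join the two ends of the nitrogen chain to the two alkyne carbons, so a ring closes. The drawing also fixes which atom meets which: C7, with the ester-bearing chain, bonds to N6, with the cyanomethyl group, and C4, with the methyl group, bonds to N1. N9 gains no new partner and remains between N6 and N1. The product as drawn holds a five-membered ring of three nitrogens and two carbons, and its cyanomethyl group and ester-bearing chain stand on neighbouring ring atoms. The cyano and ester groups change none of their bonds in the drawing.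

The path itself comes next. Unless something else is named, an energy here is an electronic energy at B3LYP-D3(BJ)/def2-SVP in the gas phase and a barrier is counted from the complex of the two partners. The bond orders are of Wiberg's kind, in the IAO basis.

The atoms to look at on the climb are N6 and C7 on one side of the ring and N1 and C4 on the other. 25% of the way along the stretch of the path in which the bonds change, the electronic energy at B3LYP-D3(BJ)/def2-SVP in the gas phase lies 20.6 kcal/mol above the complex of the two partners; N6-C7 measures 2.28 Å (bond order 0.22), N1-C4 measures 2.19 Å (0.26).

Where does the transition state lie? The transition state lies at 28% of the stretch of the path in which the bonds change.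

How high is the barrier? The calculation finds a 20.8 kcal/mol barrier in electronic energy above the complex of the two partners at B3LYP-D3(BJ)/def2-SVP in the gas phase. Beside it stands a 25.0 kcal/mol barrier in electronic energy above the complex of the two partners at ωB97M-V/def2-TZVP//B3LYP-D3(BJ)/def2-SVP in the gas phase.

How far have the bond changes come at the transition state? Judged by how far the bond changes have come at the transition state, 22% on average (under 40% early, over 60% late), the transition state is early; the per cent of the stretch says where it lies on the way, which is another measure. The path runs in one stage.

On the far side of the transition state, the atoms to look at are again N6, C7, N1 and C4. 74% of the way along the stretch of the path in which the bonds change, the electronic energy at B3LYP-D3(BJ)/def2-SVP in the gas phase lies 18.5 kcal/mol below the complex of the two partners; N6-C7 measures 1.75 Å (bond order 0.85), N1-C4 measures 1.57 Å (1.00). At 74% of that stretch the path is not yet at its end: the energy there lies 48.3 kcal/mol above the minimum at the product end of the path. For the whole step the calculation gives a reaction energy that comes to -66.8 kcal/mol in electronic energy between the minima at the two ends of the path at B3LYP-D3(BJ)/def2-SVP in the gas phase.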